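`COC(=O)[CH2:2][C:1]1([S@@:5](C)=[O:9])CCCC1`

Start with the starting material. C1 is a carbon of a five-membered ring, and it carries the methylsulfinyl group through sulfur S5, whose oxygen is O9. Right next to it sits C2, a methylene carbon bearing the methyl ester group, and H2 is one of its two hydrogens. So the sulfur's oxygen and a hydrogen on the ester-bearing carbon are the pair to watch. The step as drawn is `COC(=O)[CH2:2][C:1]1([S@@:5](C)=[O:9])CCCC1>>COC(=O)[CH:2]=[C:1]1CCCC1.C[S:5][OH:9]`. As drawn, from left to right, this step is a sulfoxide syn elimination. Reading the two sides, the H2-C2 bond breaks, the H2-O9 bond forms, the C1-S5 bond breaks, S5-O9 drops to a single bond, and C2-C1 rises to a double bond. The ester ends up on the alkene `COC(=O)C=C1CCCC1`, and the sulfur fragment leaves as `CSO`.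

The saddle point and the minima on both sides were optimised at B3LYP-D3(BJ)/def2-SVP, and the other levels here are single points on those geometries. The optimised transition state has the s-cis shape: the oxygen of the non-reacting carbonyl group on C2 stands on the same side of its bond to C2 as the forming double bond C2-C1. How high is the barrier for this saddle point, and what does the step cost from end to end? How far do those numbers differ from level to level?

Here the level is B3LYP-D3(BJ)/def2-SVP in the gas phase, energies are told in electronic energy and a barrier is measured from the reactant at its lowest located minimum, save where something else is named. The step faces a 19.6 kcal/mol barrier at B3LYP-D3(BJ)/def2-SVP in the gas phase, in electronic energy, above the reactant at its lowest located minimum. From end to end, the calculation gives a reaction energy of 8.7 kcal/mol at B3LYP-D3(BJ)/def2-SVP in the gas phase, in electronic energy, between the separate, relaxed molecules of the two sides.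

Next comes a single point on the same structures. Here the step has a 26.3 kcal/mol barrier at M06-2X/6-31G(d)//B3LYP-D3(BJ)/def2-SVP in the gas phase, in electronic energy, above the reactant at its lowest located minimum. For the two sides, this single point gives a reaction energy of 10.3 kcal/mol at M06-2X/6-31G(d)//B3LYP-D3(BJ)/def2-SVP in the gas phase, in electronic energy, between the separate, relaxed molecules of the two sides. In electronic energy in the gas phase, the change from B3LYP-D3(BJ)/def2-SVP to M06-2X/6-31G(d)//B3LYP-D3(BJ)/def2-SVP raises the barrier, counted from the reactant at its lowest located minimum, by 6.7 kcal/mol.

One more single point on the same structures remains. The step now has a 29.7 kcal/mol barrier at ωB97M-V/def2-TZVP//B3LYP-D3(BJ)/def2-SVP in the gas phase, in electronic energy, above the reactant at its lowest located minimum. The two sides come out with a reaction energy of 14.5 kcal/mol at ωB97M-V/def2-TZVP//B3LYP-D3(BJ)/def2-SVP in the gas phase, in electronic energy, between the separate, relaxed molecules of the two sides. In electronic energy in the gas phase, the change from B3LYP-D3(BJ)/def2-SVP to ωB97M-V/def2-TZVP//B3LYP-D3(BJ)/def2-SVP raises the barrier, counted from the reactant at its lowest located minimum, by 10.1 kcal/mol.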